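`FC(F)(F)[C@@H:3]([CH:7]=[CH2:2])[O:8][C:6]#[N:5]`

A: Start with the ring of atoms in which the bonds change: C2, C7, C3, O8, C6 and N5, six atoms closed at the saddle point. The reactant is `FC(F)(F)[C@@H:3]([CH:7]=[CH2:2])[O:8][C:6]#[N:5]`.

B: Read it out for me. What is attached where?

A: C3 carries the trifluoromethyl group, the vinyl group made of C7 and C2, and the oxygen O8 of the cyanate group. O8 is bound to C6, and C6 is triply bound to N5.

B: And the product?

A: `FC(F)(F)/[CH:3]=[CH:7]/[CH2:2][N:5]=[C:6]=[O:8]`. N5-C2 forms and O8-C3 breaks. C3-C7 rises to a double bond, and C7-C2 drops to a single bond. C6-O8 rises to a double bond too, and C6-N5 drops from a triple to a double bond. The nitrogen end of the cyanate group now holds the carbon chain, and the oxygen end is free.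

B: One step, one saddle point. Where was its geometry found?

A: The saddle point and both minima were optimised at B3LYP-D3(BJ)/def2-SVP; every other level named below is a single point on those structures.

B: Then my questions. How high is the barrier at the geometry's own level? What do the other levels give for it? What is the dispersion term's part?

A: The convention comes ahead of any number: energies are given in electronic energy at B3LYP-D3(BJ)/def2-SVP in the gas phase, unless something else is named, and a barrier is counted from the reactant at its lowest located minimum.

B: Good. Now the barrier, level by level.

A: For this step, the barrier in electronic energy above the reactant at its lowest located minimum in the gas phase, always with the saddle point and the minima on both sides as optimised at B3LYP-D3(BJ)/def2-SVP, comes to 15.3 kcal/mol at B3LYP-D3(BJ)/def2-SVP, 16.8 kcal/mol at B3LYP/def2-SVP, 13.8 kcal/mol at B3LYP-D3(BJ)/6-31G(d), 13.3 kcal/mol at B3LYP-D3(BJ)/def2-TZVP and 19.9 kcal/mol at ωB97X-D/def2-TZVP.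

B: And the reaction energy at the geometry's own level?

A: The calculation finds a reaction energy of -35.2 kcal/mol in electronic energy between the separate, relaxed molecules of the two sides at B3LYP-D3(BJ)/def2-SVP in the gas phase.

B: With the other basis sets, and then with the other functional?

A: Next stand a reaction energy of -31.8 kcal/mol in electronic energy between the separate, relaxed molecules of the two sides at B3LYP-D3(BJ)/6-31G(d)//B3LYP-D3(BJ)/def2-SVP in the gas phase and a reaction energy of -33.8 kcal/mol in electronic energy between the separate, relaxed molecules of the two sides at B3LYP-D3(BJ)/def2-TZVP//B3LYP-D3(BJ)/def2-SVP in the gas phase. The remaining level yields a reaction energy of -34.2 kcal/mol in electronic energy between the separate, relaxed molecules of the two sides at ωB97X-D/def2-TZVP//B3LYP-D3(BJ)/def2-SVP in the gas phase.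

B: Back to the barrier, then. What does the dispersion term do?

A: At B3LYP-D3(BJ)/def2-SVP, in electronic energy, the D3(BJ) dispersion term lowers the barrier, counted from the reactant at its lowest located minimum, by 1.6 kcal/mol.

B: Now the shifts against the geometry's own level, in the same order.

A: Set against B3LYP-D3(BJ)/def2-SVP, B3LYP-D3(BJ)/6-31G(d)//B3LYP-D3(BJ)/def2-SVP lowers the barrier, counted from the reactant at its lowest located minimum, by 1.4 kcal/mol, both in electronic energy in the gas phase.

B: The next basis set?

A: Set against B3LYP-D3(BJ)/def2-SVP, B3LYP-D3(BJ)/def2-TZVP//B3LYP-D3(BJ)/def2-SVP lowers the barrier, counted from the reactant at its lowest located minimum, by 1.9 kcal/mol, both in electronic energy in the gas phase.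

B: And the other functional with that basis set?

A: Set against B3LYP-D3(BJ)/def2-SVP, ωB97X-D/def2-TZVP//B3LYP-D3(BJ)/def2-SVP raises the barrier, counted from the reactant at its lowest located minimum, by 4.7 kcal/mol, both in electronic energy in the gas phase.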